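Notes to self on what "the barrier" means for this step. Start from the drawing: `N#Cc1cccc([C@H:7]([O:9][CH:2]=[CH2:1])[CH:4]=[CH2:6])c1`. C7 carries three things: the aryl ring with a cyano group in the meta position, the oxygen O9, and the vinyl group made of C4 and C6. O9 in turn carries the second vinyl group, C2 and C1. The product is `N#Cc1cccc(/[CH:7]=[CH:4]/[CH2:6][CH2:1][CH:2]=[O:9])c1`. C1-C6 forms and O9-C7 breaks. C2-O9 rises to a double bond, and C7-C4 rises to a double bond next to the aryl ring. C1-C2 drops to a single bond and C4-C6 drops to a single bond. At the transition state the reacting atoms form a ring of six atoms, in the boat shape.

Before any number, the blind view. The forecaster reasoned that the aryl ring on the carbon losing oxygen would spread out developing positive character and trim the barrier of a parent chair path. It reasoned that the cyano group would damp this help, and that the boat shape would add a penalty back. For the reaction energy the forecaster expected a clearly exothermic step, since a carbonyl group would replace an enol ether. It thought that the new double bond beside the aryl ring would add further to the release.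

Convention for what comes next: energies are given in electronic energy at ωB97M-V/def2-TZVP//B3LYP-D3(BJ)/def2-SVP in the gas phase, unless something else is named, and a barrier is counted from the reactant at its lowest located minimum. For the saddle point the calculation gives a barrier in electronic energy above the reactant at its lowest located minimum at ωB97M-V/def2-TZVP//B3LYP-D3(BJ)/def2-SVP in the gas phase that comes to 35.2 kcal/mol. On the height of the climb, the blind forecast of 32.0 kcal/mol for the barrier in electronic energy above the reactant at its lowest located minimum at ωB97M-V/def2-TZVP//B3LYP-D3(BJ)/def2-SVP in the gas phase came out 3.2 kcal/mol too low. The blind forecast of -22.0 kcal/mol for the reaction energy in electronic energy between the separate, relaxed molecules of the two sides at ωB97M-V/def2-TZVP//B3LYP-D3(BJ)/def2-SVP in the gas phase came out 2.2 kcal/mol too low.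

Now the kinds of energy, one after another. With vibrations included, going from electronic energy to electronic energy with zero-point energy at B3LYP-D3(BJ)/def2-SVP in the gas phase lowers the barrier, counted from the reactant at its lowest located minimum, by 1.6 kcal/mol. Next, going from electronic energy to enthalpy at B3LYP-D3(BJ)/def2-SVP in the gas phase lowers the barrier, counted from the reactant at its lowest located minimum, by 1.8 kcal/mol. The free energy of activation is the difference in free energy between the saddle point and the chosen starting point, thermal and entropic terms included. In its harmonic form the result is a barrier in free energy (harmonic, 1 atm) above the reactant at its lowest located minimum at ωB97M-V/def2-TZVP//B3LYP-D3(BJ)/def2-SVP in the gas phase that comes to 33.8 kcal/mol. Treating the low modes differently leaves a barrier in free energy (low modes after Grimme, 1 atm) above the reactant at its lowest located minimum at ωB97M-V/def2-TZVP//B3LYP-D3(BJ)/def2-SVP in the gas phase that comes to 33.8 kcal/mol. Changing the standard state as well yields a barrier in free energy (low modes after Grimme, 1 M) above the reactant at its lowest located minimum at ωB97M-V/def2-TZVP//B3LYP-D3(BJ)/def2-SVP in the gas phase that comes to 33.8 kcal/mol.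

Last, the starting point of the count. Following the path back from the saddle point ends in a minimum of its own, and counting from there one gets a barrier in electronic energy above the minimum at the reactant end of the path at ωB97M-V/def2-TZVP//B3LYP-D3(BJ)/def2-SVP in the gas phase that comes to 34.4 kcal/mol.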